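`O=[c:5]1[o:9][c:6](-c2ccccc2Cl)[n:8][s:7]1>>O=[C:5]=[O:9].Clc1ccccc1[C:6]#[N+:8][S-:7]`

`O=[c:5]1[o:9][c:6](-c2ccccn2)[n:8][s:7]1>>O=[C:5]=[O:9].c1ccc([C:6]#[N+:8][S-:7])nc1`

Taken from left to right as drawn, the one reaction is a loss of carbon dioxide from a 1,3,4-oxathiazol-2-one to a nitrile sulfide and so is the other.

In both reactions a single molecule stands on the left-hand side, a five-membered ring of C5, O9, C6, N8 and S7 with an exocyclic oxygen on C5, and two molecules stand on the right-hand side: carbon dioxide, holding C5 and O9, and a nitrile sulfide, an open chain of C6, N8 and S7. Two bonds break, C6-O9 and S7-C5, and the ring is gone with them. The right-hand side has a triple bond between C6 and N8 and a double bond between C5 and O9, neither of which is drawn on the left-hand side. On the right-hand side N8 also carries a formal positive charge and S7 a formal negative charge. The one group that is changed sits directly on C6, an atom whose bonds change: in the ring between O9 and N8 on the left-hand side, at the carbon end of the chain on the right-hand side. In the 2-chlorophenyl member it is a benzene ring with chlorine on the carbon next to the point of attachment; in the 2-pyridyl member it is a six-membered ring with a ring nitrogen at that position.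

Reaction energies are ranked with their signs, the more negative being the lower, and not ranked at 1.0 kcal/mol or less apart; structures are not part of the comparison: reactants and products are the gas-phase ones in both media; right-hand side less left-hand side, taken between the separate, relaxed molecules of the two sides: that is either member's reaction energy; what is compared throughout is the electronic reaction energy at B3LYP-D3(BJ)/def2-SVP.

For the reaction energy in the gas phase the calculation returns 10.4 kcal/mol for the 2-chlorophenyl member and 14.2 kcal/mol for the 2-pyridyl member: a difference of 3.8 kcal/mol, and the 2-chlorophenyl member lies lower.

The 2-chlorophenyl member's reaction energy in a conductor-like polarizable continuum model of acetonitrile amounts to 8.6 kcal/mol, the 2-pyridyl member's to 12.8 kcal/mol; the two differ by 4.2 kcal/mol, with the 2-chlorophenyl member the lower.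

Run the 2-pyridyl member's reaction forwards and the 2-chlorophenyl member's backwards, on paper: the energy of that exchange is the 2-pyridyl member's reaction energy less the 2-chlorophenyl member's.

The step from the gas phase to the conductor-like model of acetonitrile changes the reaction energy of the 2-chlorophenyl member by -1.8 kcal/mol and that of the 2-pyridyl member by -1.4 kcal/mol; with its sign, the difference is +3.8 kcal/mol before and +4.2 kcal/mol after the change, 0.4 kcal/mol apart.

For 189 pairs from 157 reactions of the class, a pair's difference changes by a median of 0.3 kcal/mol, against 2.4 kcal/mol for a reaction energy alone, both as sizes; in eight pairs out of ten the change is 0.8 kcal/mol or less; 50 pairs can be ranked in the gas phase, and in the conductor-like model of acetonitrile the ranking is unchanged in 33, reversed in none and lost, as too close, in 17; this pair is part of that count.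

If the pair is a new one of this class, no correction is applied: the difference in the gas phase is taken over in the conductor-like model of acetonitrile, and eight times out of ten that misses by 0.8 kcal/mol or less; in 33 of the 50 ranked pairs the lower member stays the same; single reaction energies are shifted at least twice as much, 2.4 kcal/mol against 0.3 kcal/mol in the median; whether the continuum model is right in itself, these counts do not say.

This pair's own difference changes by 0.4 kcal/mol between the two settings, within the rule's 0.8 kcal/mol; the ranking is the same both times: the 2-chlorophenyl member lies lower in the gas phase and in the conductor-like model of acetonitrile.

How often such an estimate holds was counted on some computed cases of the class; for further cases it may hold less often.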